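Two new bonds have to be made in `O=[C:4]=[C:5](F)F.C[C:6]#[C:8]C#N>>C[C:6]1=[C:8](C#N)[C:4](=O)[C:5]1(F)F`: C5-C6 and C4-C8. The drawn change needs no bond to break outright: C5-C4 drops to a single bond, and the triple bond C8-C6 becomes a double bond. C4 carries the oxygen and C5 the two fluorine atoms; C6 carries the methyl group and C8 the cyano group. The drawn product is a four-membered ring of C4, C5, C6 and C8. The step drawn here, read from left to right, is a [2+2] cycloaddition of a ketene with an alkyne to a cyclobutenone. The saddle point and the minima on both sides were optimised at B3LYP-D3(BJ)/def2-SVP in the gas phase, and every other level named here is a single point on those geometries. How high is the barrier to forming C5-C6 and C4-C8 at each level, what reaction energy goes with each, and how far does each barrier lie from that of the geometry's own level?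

Here the level is B3LYP-D3(BJ)/def2-SVP in the gas phase, energies are told in electronic energy and a barrier is measured from the separated molecules, save where something else is named. For the geometry's own level, the calculation gives a 9.5 kcal/mol barrier at B3LYP-D3(BJ)/def2-SVP in the gas phase, in electronic energy, above the separated molecules. The series of single points opens with the same name stripped of its dispersion term, which yields a 14.7 kcal/mol barrier at B3LYP/def2-SVP//B3LYP-D3(BJ)/def2-SVP in the gas phase, in electronic energy, above the separated molecules. Two single points come next that share one functional and differ in basis set. The first of this pair returns an 11.9 kcal/mol barrier at M06-2X/6-31G(d)//B3LYP-D3(BJ)/def2-SVP in the gas phase, in electronic energy, above the separated molecules. The second of the pair returns a 14.4 kcal/mol barrier at M06-2X/def2-TZVP//B3LYP-D3(BJ)/def2-SVP in the gas phase, in electronic energy, above the separated molecules. The remaining two single points use other functionals. One of them supplies an 8.5 kcal/mol barrier at PBE0-D3(BJ)/def2-TZVP//B3LYP-D3(BJ)/def2-SVP in the gas phase, in electronic energy, above the separated molecules. The final one supplies a 13.1 kcal/mol barrier at ωB97X-D/def2-SVP//B3LYP-D3(BJ)/def2-SVP in the gas phase, in electronic energy, above the separated molecules.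

What energy separates the drawn ring from the two starting molecules? The geometry's own level assigns it a -68.3 kcal/mol reaction energy at B3LYP-D3(BJ)/def2-SVP in the gas phase, in electronic energy, between the separate, relaxed molecules of the two sides. The single point stripped of the dispersion term assigns a -63.4 kcal/mol reaction energy at B3LYP/def2-SVP//B3LYP-D3(BJ)/def2-SVP in the gas phase, in electronic energy, between the separate, relaxed molecules of the two sides. The pair with the shared functional comes to a -71.5 kcal/mol reaction energy at M06-2X/6-31G(d)//B3LYP-D3(BJ)/def2-SVP in the gas phase, in electronic energy, between the separate, relaxed molecules of the two sides, and then to a -65.7 kcal/mol reaction energy at M06-2X/def2-TZVP//B3LYP-D3(BJ)/def2-SVP in the gas phase, in electronic energy, between the separate, relaxed molecules of the two sides. The remaining two single points give a -73.4 kcal/mol reaction energy at PBE0-D3(BJ)/def2-TZVP//B3LYP-D3(BJ)/def2-SVP in the gas phase, in electronic energy, between the separate, relaxed molecules of the two sides, and then a -75.0 kcal/mol reaction energy at ωB97X-D/def2-SVP//B3LYP-D3(BJ)/def2-SVP in the gas phase, in electronic energy, between the separate, relaxed molecules of the two sides.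

Back at the saddle point, the comparison of barriers opens with the dispersion term: at B3LYP-D3(BJ)/def2-SVP, in electronic energy, the D3(BJ) dispersion term lowers the barrier, counted from the separated molecules, by 5.2 kcal/mol. Turning to the pair with the shared functional, going from B3LYP-D3(BJ)/def2-SVP to M06-2X/6-31G(d)//B3LYP-D3(BJ)/def2-SVP, in electronic energy in the gas phase, raises the barrier, counted from the separated molecules, by 2.4 kcal/mol. For the second basis set of that pair, going from B3LYP-D3(BJ)/def2-SVP to M06-2X/def2-TZVP//B3LYP-D3(BJ)/def2-SVP, in electronic energy in the gas phase, raises the barrier, counted from the separated molecules, by 4.9 kcal/mol. For the next of the remaining single points, going from B3LYP-D3(BJ)/def2-SVP to PBE0-D3(BJ)/def2-TZVP//B3LYP-D3(BJ)/def2-SVP, in electronic energy in the gas phase, moves the barrier, counted from the separated molecules, by 1.0 kcal/mol: the two values count as about the same. For the final single point, going from B3LYP-D3(BJ)/def2-SVP to ωB97X-D/def2-SVP//B3LYP-D3(BJ)/def2-SVP, in electronic energy in the gas phase, raises the barrier, counted from the separated molecules, by 3.6 kcal/mol.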